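Bonds to make and break in `C/[N+:7]([CH2-:3])=[CH:8]\C#N.CO[C:6](C)=[CH2:5]>>CO[C@:6]1(C)[C@@H:8](C#N)[N:7](C)[CH2:3][CH2:5]1`: C8-C6 and C3-C5 form, and the drawing breaks no bond outright.

As drawn, from left to right, this step is a 1,3-dipolar cycloaddition of an azomethine ylide to an alkene.

The ylide is a chain of three atoms: C3, N7 and C8. C3 is a methylene end with two hydrogens and the formal minus charge. N7 carries the formal plus charge and a methyl group, and it is double-bonded to C8, which bears one hydrogen and the cyano group. The alkene has C5 as its methylene end and C6 as its substituted end, with a methoxy group and a methyl group. The new C8-C6 bond joins the cyano-bearing carbon to the methoxy-bearing carbon, and the new C3-C5 bond joins the two methylene ends. C6-C5 and N7-C8 each drop to a single bond. The product has a new saturated ring of five atoms, with N7 as its one nitrogen, now a neutral amine nitrogen. C6 is now a stereocentre bearing the methoxy and methyl groups, and C8 a stereocentre bearing hydrogen and the cyano group.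

On geometries from B3LYP-D3(BJ)/def2-SVP throughout: electronic energies in the gas phase, with barriers from the separated molecules. The barrier of this step: 12.4 kcal/mol at B3LYP/def2-SVP; 2.8 kcal/mol at B3LYP-D3(BJ)/def2-SVP; the move, -9.6 kcal/mol. In its class, 61 steps computed alike, the same change comes to -9.1 kcal/mol in the median and to between -10.1 kcal/mol and -7.9 kcal/mol in eight of ten: this step lies inside that span. Take the barrier at B3LYP/def2-SVP of a next step computed alike and add the median of its class; the barrier at B3LYP-D3(BJ)/def2-SVP should lie within 1.2 kcal/mol of that: of the steps counted, eight of ten or more bear that out. 9.6 kcal/mol is this step's miss with nothing added, 0.5 kcal/mol its miss with the median added (12.4 kcal/mol gives 3.3 kcal/mol, against 2.8 kcal/mol at B3LYP-D3(BJ)/def2-SVP); the second is within the allowance. This step belongs to the 61 steps counted.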